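The bonds to be made and broken carry their atom labels in the reaction `C[C:3](C)=[CH2:2].C[C:5](=O)[O:9]O>>C[C:5](=O)[C:3](C)(C)[CH2:2][O:9]O`. A class here gathers steps in which the same bonds change; in this step a carbon-carbon bond forms, a carbon-oxygen bond forms, a carbon-oxygen bond breaks and a carbon-carbon double bond becomes a single bond; its fellow members are steps that start from two molecules, from a public data set, recomputed here. The class takes in which changing bonds share an atom and leaves out all else in a structure; in size the members go up to 10 non-hydrogen atoms. The alkene `[CH2:2]=[C:3](C)C` is isobutene: C2 is a terminal methylene carbon bearing two hydrogens, and C3 carries two methyl groups besides its double bond to C2. The second molecule, `C[C:5](=O)[O:9]O`, is peracetic acid. Its carbonyl carbon C5 carries a methyl group and a doubly bonded oxygen, and it is singly bonded to O9; O9 is bonded in turn to an oxygen that ends in a hydrogen. C5-O9 breaks, and the two atoms of this bond add across the alkene: C5 takes C3 in the new bond C5-C3, O9 takes C2 in the new bond O9-C2, and C3-C2 drops to a single bond. At the saddle point C2, C3, C5 and O9 make up a ring of four atoms. New in the product `C[C:5](=O)[C:3](C)(C)[CH2:2][O:9]O` are the two single bonds: C3 is a quaternary carbon bearing the acetyl group, two methyl groups and C2, and C2 is a methylene carbon bearing the hydroperoxide group. Gas phase, electronic energies, barriers from the separated molecules; the geometries come from B3LYP-D3(BJ)/def2-SVP. 61.4 kcal/mol at M06-2X/def2-TZVP, 59.7 kcal/mol at ωB97M-V/def2-TZVP: this step's barrier moves by -1.7 kcal/mol between the two. Among the 179 steps of its class computed alike the median move is -2.8 kcal/mol; between -4.1 kcal/mol and -1.7 kcal/mol lie eight of ten: this step lies at the upper edge of that span. Take the barrier at M06-2X/def2-TZVP of a next step computed alike and add the median of its class; the barrier at ωB97M-V/def2-TZVP should lie within 1.3 kcal/mol of that: the sum lay that near in eight of ten or more of the steps counted. Left as it stands, this step's 61.4 kcal/mol at M06-2X/def2-TZVP lies 1.7 kcal/mol from its barrier at ωB97M-V/def2-TZVP; with the median added the sum reads 58.6 kcal/mol and misses by 1.1 kcal/mol: within the allowance. The 179 steps counted include this step.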